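Look at the reactant with me, `[H]/N=[C:1](\N)[CH2:2][C:8](=[N:7]/[H])/[N:3]=N/[H]`, and see what sits where. C1 carries an amino group and an imine nitrogen, and its remaining bond goes to the methylene carbon C2. C2 is joined on its other side to C8. C8 in turn carries the imine nitrogen N7 and the nitrogen N3, which is doubly bonded to a further nitrogen that bears a hydrogen. Now the product, `[H]/N=[N+:3]([C:8](=[NH:7])[CH2-:2])\[C:1](N)=N\[H]`. What has moved? C1 with its two nitrogen groups. The bond C2-C1 breaks and the bond C1-N3 forms. As drawn, N3 now has a positive formal charge and two carbon neighbours, and C2 is a methylene end with a negative formal charge, still attached to C8.

What would you say from the structures alone? A forecaster who saw no number reasoned that the lone pair of N3 attacks C1 while the electrons of the carbon-carbon bond stay on C2. It reasoned that the attack is the driving event, so the old bond should give way only once the new one has begun to take over. The forecaster expected a product lying high above the reactant, because the charges are separated with no medium to compensate them, and the transition state should therefore look like the product. The forecaster pictured one continuous migration through one transition state, and no plateau was expected on the way. The forecaster argued that the folded arrangement of C1, C2, C8 and N3, the heterolysis and the charge separation would all add to the cost of the climb.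

Now we walk along the path. Two conventions come with us. For the energies, the level is B3LYP-D3(BJ)/def2-SVP in the gas phase and the energies are given in electronic energy, unless something else is named; a barrier is counted from the minimum at the reactant end of the path. For the bonds, by bond order is meant the Wiberg bond order in the IAO basis.

Where do the two bonds at C1 stand at an opening station of the walk? In the calculation, at 25% of the stretch of the path in which the bonds change the electronic energy at B3LYP-D3(BJ)/def2-SVP in the gas phase is 53.0 kcal/mol above the minimum at the reactant end of the path, with C1-N3 at 1.87 Å (bond order 0.29), C2-C1 at 1.66 Å (0.86). Keep your eye on the same two distances and on the energy as we go to the product end. There, at 98% of that stretch the energy is 63.3 kcal/mol, with C1-N3 at 1.50 Å (bond order 0.89), C2-C1 at 2.46 Å (0.11).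

How high is the top between these stations? The path's own level yields a barrier of 69.3 kcal/mol in electronic energy above the minimum at the reactant end of the path at B3LYP-D3(BJ)/def2-SVP in the gas phase. Single points on the same geometries yield a barrier of 73.2 kcal/mol in electronic energy above the minimum at the reactant end of the path at ωB97M-V/def2-TZVP//B3LYP-D3(BJ)/def2-SVP in the gas phase. On the height, then, the blind forecast of 47.0 kcal/mol for the barrier in electronic energy above the minimum at the reactant end of the path at B3LYP-D3(BJ)/def2-SVP in the gas phase lies 22.3 kcal/mol under the calculated value.

And where on the walk is the top? The computed profile answers that the transition state lies at 62% of the stretch of the path in which the bonds change. The blind forecast that the transition state would be late holds: judged by how far the bond changes have come, the transition state is late.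

Do the two bonds at C1 go as a pair or in turn? For each bond you can ask for its midpoint: C1-N3 reaches half of its change at 37% of the stretch of the path in which the bonds change, and C2-C1 reaches half of its change at 59% of that stretch. Concerning the sequence, the blind forecast that C1-N3 would change before C2-C1 along the path holds: along the path C1-N3 changes before C2-C1.

One question remains, the shape of the profile. The forecast that the path would run in one stage holds: the path has a single stage.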